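`O=c1[nH]c(=O)n([C@H]2C[C@@H](O)[C@@H](CO)O2)nc1[CH:4]=[O:2].[IrH+:7]<-1<-2<-3<-4<-5(<-[cH-]6[cH]4[cH]1[cH]3[cH]62)[O:5]CC[NH:3]5C`

Next to the metal we write H7 directly on Ir7, and N3, also on Ir7, carries H3 and a methyl group: `O=c1[nH]c(=O)n([C@H]2C[C@@H](O)[C@@H](CO)O2)nc1[CH:4]=[O:2].[IrH+:7]<-1<-2<-3<-4<-5(<-[cH-]6[cH]4[cH]1[cH]3[cH]62)[O:5]CC[NH:3]5C>>O=c1[nH]c(=O)n([C@H]2C[C@@H](O)[C@@H](CO)O2)nc1[CH2:4][OH:2].[Ir+:7]<-1<-2<-3<-45([N:3](CC[O:5]5)C)<-[cH]5[cH]4[cH-]3[cH]1[cH]25`. We read the left-hand side of the board first. The ligands on Ir7 at the start include cyclopentadienyl and an amino alkoxide. The charges drawn on the metal and on its ring cancel, and the complex is neutral. The partner is an aldehyde, with O2 on C4, attached to a ring of carbon and nitrogen atoms that bears carbonyl groups and, on one nitrogen, a sugar. The two drawn molecules form one complex at the start and at the end. The change drawn is a transfer of two hydrogens, one from iridium and one from nitrogen, to a carbonyl group. As drawn, C4-H7 and O2-H3 form while Ir7-H7 and N3-H3 break. The coordinates and energies rest on OrbMol v2, a neural network potential. The aromatic ring on C4 faces the ring ligand of Ir7, and the opposite arrangement was not computed.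

The forecaster saw the structures, the type of step, the method and a remark on the start, and no number. The forecaster took the step as a single concerted outer-sphere delivery, with the aldehyde kept off iridium, a ring through Ir7, H7, C4, O2, H3 and N3 organising the saddle point, the hydride leading and the proton trailing a little. It judged C4 strongly electrophilic, as the aldehyde sat on an electron-poor ring carrying carbonyl groups. It let the acidic proton on N3 make up for a weakly basic O2 through a hydrogen bond already present in the starting complex. The plain ring ligand left the hydride poorer than a permethylated ring would, which cost a little, while contact between the heteroaromatic ring and the ring ligand gave some stabilisation back, and the forecaster settled on a low barrier. For the end it pictured an unsaturated amido alkoxide iridium species in which N3 and O5 both fed electrons to the vacant site, with the new alcohol still hydrogen-bonded to the complex, and it called the step mildly downhill. The forecaster reasoned that an exothermic step with an activated acceptor implied an early saddle point, with the metal hydride stretched only a little and the hydride still far from C4.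

Now we go through the geometries, beginning with H7. The hydride still bridges metal and carbon at the transition state, nearer to carbon, while the proton is on the move. We write the metal side first. Ir7-H7 is 1.60 Å at the start and 1.97 Å at the transition state; for Ir7-H7 in the transition structure the guess came to 1.70 Å, 0.27 Å too short. Then we turn to the carbon side. C4-H7 runs from 1.21 Å at the saddle to 1.10 Å at the end; the forecast of 1.65 Å for C4-H7 at the saddle proved 0.44 Å too long. What does H3 do meanwhile? N3-H3 passes from 1.02 Å at the start to 1.09 Å at the saddle point. The angle N3-H3-O2 measures 167° at the saddle point. Where does it land? At the end O2-H3 is 0.98 Å, and the saddle-point length of O2-H3 is left out, as the method fixes it less well. We follow the carbonyl group as it becomes an alcohol. O2-C4 goes from 1.20 Å through 1.31 Å at the saddle to 1.40 Å. And what about the ring through N3 and O5 on the metal? Ir7-N3 is 2.14 Å at the start, 2.10 Å in the transition structure and 1.97 Å at the end, and Ir7-O5 reads 1.97 Å at the transition state, against 2.04 Å at the start and 1.94 Å at the end.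

We come to the energies. OrbMol v2 approximates ωB97M-V/def2-TZVPD; a small network taught at this level on like steps corrected the electronic energies. Zero-point energy is missing from the electronic energies, while a hydrogen moves in this step. Barriers are counted from the starting form, as gas-phase electronic energy. We mark a saddle point 14.8 kcal/mol above the start on the board. The start is one located arrangement of the partners, in one conformer, which need not be the lowest. The forecast of 9.0 kcal/mol for the barrier proved 5.8 kcal/mol too low. And the end of the step? The end lies 2.3 kcal/mol above the start. The same diagram carries an activation barrier of 12.5 kcal/mol for the way back. The guess for the end minus the start, -4.0 kcal/mol, lay 6.3 kcal/mol too low.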